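A forecaster had this drawing to go on and nothing more: `CC(=O)c1ccc([C:4](=[O:3])[SiH3:1])cc1>>CC(=O)c1ccc([C:4][O:3][SiH3:1])cc1`. It could see a benzene ring with an acetyl group at one end and, para to it, the carbon C4, which carries O3 by a double bond and the silyl group through Si1. On the right of the arrow, C4 has two neighbours left, the ring and O3, and silicon sits on oxygen. Si1-O3 forms, Si1-C4 breaks, and C4-O3 drops to a single bond. Hidden from the forecaster were every energy, every distance and every bond order of the calculation.

The step drawn here, read from left to right, is a 1,2-shift of silicon from carbon to oxygen in an acylsilane.

The forecaster pictured silicon sliding across the carbon-oxygen bond, partly bound to both C4 and O3 in a bridged arrangement. It reasoned that a divalent carbon would result and that the product should lie above the reactant. It concluded that the barrier had to be at least as large as that climb. The forecaster thought that the strong bond from silicon to oxygen would offset part of the lost pi bond. Since the step would run uphill, the forecaster expected a late transition state resembling the product. It expected Si1-C4 to be stretched beyond a normal single bond and Si1-O3 to be close to its final length. The forecaster guessed a figure for each of these two distances and one for the barrier.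

What has to be known to test all this? Start with the geometry at the saddle point, and ask how close silicon comes to oxygen. Silicon reaches an Si1-O3 distance of 1.73 Å at the product end of the path, and on its way it passes an Si1-O3 distance of 1.82 Å at the transition state. The forecast of 1.95 Å for Si1-O3 was 0.13 Å too long, which counts as a hit.

And how far has silicon moved from the carbon it leaves? The path opens with an Si1-C4 distance of 1.95 Å at the reactant end of the path, and the saddle point shows an Si1-C4 distance of 2.06 Å at the transition state. The forecast of 2.35 Å for Si1-C4 was 0.29 Å too long.

A distance needs a yardstick, so how much of each bond exists at that point? For this, by bond order is meant the Wiberg bond order in the IAO basis, by charge the IAO charge, at B3LYP-D3(BJ)/def2-SVP. The optimised structure has a bond order of 0.46 for Si1-O3 at the transition state, a bond order of 0.47 for Si1-C4 and a bond order of 1.52 for C4-O3. Si1-O3 has made 65% of its change in bond order, and Si1-C4 has made 52% of its change in bond order. On average the two forming and breaking bonds stand at 58% of their change in bond order. On the position of the saddle point along the path, the blind forecast that the transition state would be late does not hold: the saddle point is central.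

What do the three atoms of the shift carry along the way? Silicon opens with a charge of 0.54 e on Si1 at the reactant end of the path and then shows a charge of 0.81 e on Si1 at the transition state. For oxygen the pair is a charge of -0.38 e on O3 at the reactant end of the path and a charge of -0.47 e on O3 at the transition state. For the carbon the pair is a charge of 0.13 e on C4 at the reactant end of the path and a charge of 0.02 e on C4 at the transition state.

That leaves the energy, and a sceptic wants the convention stated beforehand: energies are given in electronic energy at ωB97M-V/def2-TZVP//B3LYP-D3(BJ)/def2-SVP in the gas phase, unless something else is named, and a barrier is counted from the minimum at the reactant end of the path. For the whole step the calculation reports a 26.3 kcal/mol reaction energy in electronic energy between the minima at the two ends of the path at ωB97M-V/def2-TZVP//B3LYP-D3(BJ)/def2-SVP in the gas phase. What remains is the height of the pass itself, and how much it depends on the method. Keeping the structures of the saddle point and of the minima on both sides as B3LYP-D3(BJ)/def2-SVP gave them, the barrier in electronic energy above the minimum at the reactant end of the path in the gas phase is 35.5 kcal/mol at B3LYP-D3(BJ)/def2-SVP, 31.9 kcal/mol at B3LYP-D3(BJ)/def2-TZVP, 31.1 kcal/mol at M06-2X/6-31G(d), 35.7 kcal/mol at ωB97X-D/6-311+G(d,p) and 28.8 kcal/mol at ωB97M-V/def2-TZVP. The blind forecast of 31.0 kcal/mol for the barrier in electronic energy above the minimum at the reactant end of the path at ωB97M-V/def2-TZVP//B3LYP-D3(BJ)/def2-SVP in the gas phase was 2.2 kcal/mol too high.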